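I start from what is drawn. The isocyanate is `C/C(N)=C(/C)[N:2]=[C:1]=O`. N2 is double-bonded to C1, and C1 carries a double bond to oxygen. N2 hangs on an alkene carbon that also bears a methyl group. The other alkene carbon bears a methyl group and an amino group. The partner is dihydrogen, `[H][H]`. The product is the formamide `C/C(N)=C(/C)[NH:2][CH:1]=O`.

Now the bonds. C1-Ha forms. N2-Hb forms. Hb-Ha breaks. N2-C1 drops to a single bond. The four reacting atoms make a ring of four atoms at the transition state.

What would one expect from the structures alone? The forecaster reasoned that a four-centre addition of dihydrogen should be costly. It reasoned, mistakenly, that the amino group would push electron density through the alkene onto N2; resonance puts that density on the alkene carbon that bears N2, not on the nitrogen itself. The forecaster thought that the oxygen would make C1 hungry for the hydride-like end of dihydrogen. On that picture, the matched polarisation was expected to ease the climb, but the step was still expected to be hard. On sequence, the forecaster argued that N2 could engage the hydrogen molecule at longer range, so N2-Hb should change before C1-Ha. The forecaster pictured a late transition state. It also expected a single saddle point and one continuous descent, so the path would run in one stage.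

Now I walk the path. I fix my conventions before any number: energies are given in electronic energy at B3LYP-D3(BJ)/def2-SVP in the gas phase, unless something else is named, and a barrier is counted from the complex of the two partners. Also, charges are IAO charges and bond orders are Wiberg bond orders in the IAO basis.

I look at the reactant side of the ring, where my eye goes to the two new contacts and to the hydrogen molecule between them: at 26% of the stretch of the path in which the bonds change the electronic energy at B3LYP-D3(BJ)/def2-SVP in the gas phase is 43.5 kcal/mol above the complex of the two partners, with C1-Ha at 1.77 Å (bond order 0.09), N2-Hb at 1.71 Å (0.06), Hb-Ha at 0.79 Å (0.76).

Where does the top lie? By the calculation, the transition state comes at 56% of the stretch of the path in which the bonds change. On the position of the saddle point, the blind forecast that the transition state would be late does not hold: judged by how far the bond changes have come, the transition state is central.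

How high is it? The climb along this path comes out as a 58.7 kcal/mol barrier in electronic energy above the complex of the two partners at B3LYP-D3(BJ)/def2-SVP in the gas phase. A second level on the same geometry gives a 59.8 kcal/mol barrier in electronic energy above the complex of the two partners at ωB97M-V/def2-TZVP//B3LYP-D3(BJ)/def2-SVP in the gas phase. The blind forecast of 40.0 kcal/mol for the barrier in electronic energy above the complex of the two partners at B3LYP-D3(BJ)/def2-SVP in the gas phase came out 18.7 kcal/mol too low.

Next I go past the top. I look at the same three distances again, now on the product side: at 76% of the stretch of the path in which the bonds change the electronic energy at B3LYP-D3(BJ)/def2-SVP in the gas phase is 44.5 kcal/mol above the complex of the two partners, with C1-Ha at 1.39 Å (bond order 0.64), N2-Hb at 1.21 Å (0.64), Hb-Ha at 1.24 Å (0.11).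

Which of the two new bonds moves when? I take the midpoints of change. For the bond to carbon, C1-Ha is half changed at 62% of the stretch of the path in which the bonds change. For the bond to nitrogen, N2-Hb is half changed at 64% of that stretch. Concerning the sequence, the blind forecast that N2-Hb would change before C1-Ha along the path does not hold: along the path C1-Ha and N2-Hb change together.

One question remains: how many stages does the path have? As for the shape of the path, the forecast that the path would run in one stage holds: along the path the bonds change in one stage.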